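A bond forms and a bond breaks in the step we put on the board, `[Pd+:6](<-[P:3](C(C)C)(C(C)C)C(C)C)(<-[OH:1][B-:4]1(OCCO1)[c:2]1ccc(cc1)F)[c:5]1ccc(nc1-n1c(=O)[nH]c2c1c(ccn2)OCC)N1CCCNCC1>>[Pd:6](<-[P:3](C(C)C)(C(C)C)C(C)C)([c:2]1ccc(F)cc1)([c:5]1c(-n2c(=O)[nH]c3c2c(OCC)ccn3)nc(N2CCCNCC2)cc1)<-[OH:1][B:4]1OCCO1`: C2 leaves B4 for Pd6. What happens here is an aryl transfer from boron to palladium (a transmetalation). Around Pd6 we read three attachments in the starting drawing: the phosphorus P3, the pyridine carbon C5, and the hydroxy oxygen O1, which bridges across to boron. Behind both energies and geometries stands OrbMol v2, which is a neural network potential. The phosphine is triisopropylphosphine, bound through P3. The pyridine carries a seven-membered diamine ring on one side and, next to C5, a fused bicyclic urea with an ethoxy group. We write the positive charge on palladium and the negative charge on boron. B4 holds O1, the two oxygens of a five-membered ring, and C2, the ring carbon of a para-fluorophenyl group, and that aryl group is our traveller. In the final drawing Pd6 holds both aryl groups, with P3 and O1 beside them, and O1 still links palladium to B4.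

The drawing leaves some questions open. Does C2 already feel palladium before anything moves? How far along are the two bonds at the top? Where does C2 land around Pd6? What becomes of boron once its aryl group departs?

We take the carbon first. C2 already touches Pd6 at the start, though the drawing shows no bond between the two. At the outset Pd6-C2 is 2.37 Å, at the top 2.16 Å, at the finish 2.03 Å, and at the outset C2-B4 is 1.64 Å, at the top 2.00 Å. The angle Pd6-C2-B4 runs from 84° at the outset to 77° at the top. At the top C2 stands opposite P3, and O1 opposite C5. Pd6-O1 runs from 2.12 Å at the outset to 2.16 Å at the top. Pd6-C5 keeps the value 1.98 Å from start to end. The potential mimics ωB97M-V in def2-TZVPD. Now we turn to boron: B4-O1 runs from 1.55 Å through 1.46 Å at the top to 1.38 Å, and the total of the angles between the oxygens at B4 reads 342° at the top, against 325° at the outset and 360° at the finish.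

The measure is gas-phase electronic energy, from the starting minimum. The path runs through a saddle point 9.2 kcal/mol above the start. The barrier rests on a single initial conformer. The step ends 4.3 kcal/mol below its start, and in reverse we read a barrier of 13.5 kcal/mol for the way back. This is a single step of the cycle, from a complex taken as formed.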